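Student: What happens, bond by bond, when this four-membered ring opens?

Tutor: Let us start with the drawing, `COc1ccc([C@H:2]2[CH2:9][C:4](C(F)(F)F)=[N:7]2)cc1>>COc1ccc(/[CH:2]=[N:7]\[C:4](C(F)(F)F)=[CH2:9])cc1`. C2 carries the para-methoxyphenyl ring and one hydrogen, C4 carries the trifluoromethyl group, C9 is a methylene group between C2 and C4, and N7 bears no substituent. The ring holds four atoms: C2, C9, C4 and N7. As drawn, from left to right, this step is a four-electron ring opening of a 1-azetine. The one bond that breaks is C9-C2. Comparing the two sides, C4-N7 drops to a single bond, C9-C4 rises to a double bond, and N7-C2 rises to a double bond.

That leaves several open questions, and we can take them one at a time. How long is the breaking bond at the saddle point? The optimised structures put C9-C2 at 1.57 Å at the reactant end of the path and C9-C2 at 2.16 Å at the transition state.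

Now, how far has each bond travelled at that point? By bond order is meant the Wiberg bond order in the IAO basis, by charge the IAO charge, at B3LYP-D3(BJ)/def2-SVP. The saddle point carries a C9-C2 bond order of 0.52 at the transition state, and C9-C2 has made 48% of its change in bond order. Around the ring, the same structure has a C9-C4 bond order of 1.30, an N7-C2 bond order of 1.27 and a C4-N7 bond order of 1.58.

Where between the two ends of the path does this place the saddle point? The saddle point is central. Is there any halt along the way? The path runs in one stage.

What about the charge at the two ends of the breaking bond? At the methylene end, the calculation has -0.29 e on C9 at the reactant end of the path, then -0.35 e on C9 at the transition state. At the aryl-bearing end, it has 0.02 e on C2 at the reactant end of the path, then 0.07 e on C2 at the transition state.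

Finally, how high is the climb, and where does the step end? The level is ωB97M-V/def2-TZVP//B3LYP-D3(BJ)/def2-SVP in the gas phase and the energies are given in electronic energy, unless something else is named; a barrier is counted from the minimum at the reactant end of the path. The ring opening has a barrier in electronic energy above the minimum at the reactant end of the path at ωB97M-V/def2-TZVP//B3LYP-D3(BJ)/def2-SVP in the gas phase that comes to 39.0 kcal/mol. Its end point is given by a reaction energy in electronic energy between the minima at the two ends of the path at ωB97M-V/def2-TZVP//B3LYP-D3(BJ)/def2-SVP in the gas phase that comes to -4.5 kcal/mol.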